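Start with what sits on the reacting atoms in the drawing: `C/[N:7]=[CH:2]/[CH-:8][N+:9]#[C:1]C1CCCC1>>C[n:7]1[cH:2][cH:8][n:9][c:1]1C1CCCC1`. As drawn, from left to right, this step is a ring closure of a C-imidoyl nitrile ylide to an imidazole. N7 carries a methyl group and is double-bonded to C2, a carbon with one hydrogen. C2 is joined by a single bond to C8, which also has one hydrogen and bears a formal negative charge. C8 is bonded to N9, which bears a formal positive charge and has a triple bond to C1. C1 has no hydrogen and carries the cyclopentyl group. In the reactant, N7, C2, C8, N9 and C1 make an open chain with N7 and C1 at its two ends. One new bond forms, C1-N7, and it closes that chain. With the product drawn in alternating single and double bonds, C2-N7 drops to a single bond, C8-C2 rises to a double bond, and C1-N9 is a double bond. The product carries no formal charges. Its imidazole ring has five members, two of them nitrogens. No structure was relaxed in a solvent model: each such model acts on the gas-phase geometries as they are; barriers are heights above the reactant at its lowest located minimum; the level is B3LYP-D3(BJ)/def2-SVP throughout, and the kind of energy is electronic. This step's barrier is 3.7 kcal/mol in the gas phase and 3.9 kcal/mol in a conductor-like polarizable continuum model of toluene; that makes a shift of +0.2 kcal/mol. In the class as counted, 64 steps, the shift of the barrier has +0.5 kcal/mol as its median and +0.2 kcal/mol to +0.8 kcal/mol as the span of eight in ten; this step is one of the counted; it lies at the lower edge of that span. With a further step of the class in view, the estimate of the barrier in the conductor-like model of toluene is the value in the gas phase plus 0.5 kcal/mol, in most cases within 0.3 kcal/mol, the span's greatest distance from the median; the margin is on the shift alone, not on how true the continuum model is; more than half of the median shift is margin here (0.3 kcal/mol of 0.5 kcal/mol): the direction carries to a further step, the size much less so. Carried out on this step, the rule gives 3.7 kcal/mol plus 0.5 kcal/mol, that is 4.2 kcal/mol, and the calculation in the conductor-like model of toluene has 3.9 kcal/mol, and that leaves 0.3 kcal/mol, inside the margin; had nothing been added, only 0.2 kcal/mol would lie between the two: this step is served better without the rule.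

How often such an estimate holds was counted on some computed cases of the class; for further cases it may hold less often.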